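Study note, starting at the reactant end of the path, with every bond still as drawn: `N#CCC[CH2:8][c:7]1[n:5][o:3][c:2](=O)[o:4]1>>N#CCC[CH2:8][N:5]=[C:7]=[O:4].O=[C:2]=[O:3]`. As drawn, from left to right, this step is a loss of carbon dioxide from a dioxazolone to an isocyanate (the Lossen type).

Reading the reactant atom by atom. The ring has five members. Going around it: C7, N5, O3, C2, O4, and O4 closes back onto C7. So C7 stands between the ring nitrogen and a ring oxygen, and it also carries the side chain through C8. N5 has C7 and O3 as its neighbours and bears no substituent. C2 stands between the two ring oxygens O3 and O4, and it bears a carbonyl oxygen outside the ring. That carbonyl oxygen has no label of its own in the reaction, but I need to keep track of it, since it ends up in the small product.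

Now the side chain. C8 is a methylene carbon directly on the ring. Beyond C8 come two more methylene carbons, and the chain ends in a cyano group. The cyano group and those two methylene carbons look identical on both sides of the arrow, so all the bookkeeping happens at C8 and in the ring.

Now the products. One is the isocyanate: C8 is now bonded to N5, N5 is doubly bonded to C7, and C7 is doubly bonded to O4. The other is carbon dioxide, made of C2, O3 and the old carbonyl oxygen.

Bond by bond, then. One bond forms and three break. C8-N5 is the new bond. C8-C7 breaks, so the chain's point of attachment passes from C7 to the neighbouring N5. N5-O3 breaks, which opens the ring at its nitrogen-oxygen link. C2-O4 breaks as well, and this separates C2 and O3 from the chain-bearing fragment. Two further bonds change order without being made or broken. C7-O4 rises to a double bond, which completes the isocyanate. O3-C2 rises to a double bond, which gives the carbon dioxide its second double bond to oxygen. Of the five ring atoms, N5, C7 and O4 stay with the chain, while C2 and O3 leave.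

At B3LYP-D3(BJ)/def2-SVP in the gas phase: electronic energies, counted from the minimum at the reactant end of the path; a bond's progress is the share made of its change in Wiberg bond order between the path's two ends. The barrier comes to 38.5 kcal/mol, the reaction energy to -44.5 kcal/mol. At the saddle point C8-N5 measures 2.20 Å (bond order 0.14), C8-C7 measures 1.56 Å (bond order 0.82), N5-O3 measures 1.92 Å (bond order 0.35) and C2-O4 measures 2.25 Å (bond order 0.15). The 65 steps of its class, computed alike, have a median of 45% for how far the four forming and breaking bonds have come at the saddle point, and eight of ten lie between 44% and 46%; here it is 46% on the mean: this step lies at the upper edge of that span, within a point of its end. Up to a reaction energy of -46.0 kcal/mol, their median, these steps make up the more downhill half, with saddle points at a median of 45%; the other half at 46%: within a point of each other: in this class the two halves do not part; this step is of the less downhill half. From class to class: of the 87 classes computed alike, the third whose median reaction energies are the most downhill (-107.9 kcal/mol to -31.5 kcal/mol) has its classes' saddle points at a median of 27%, the middle third 39%, the third at the uphill end (-9.5 kcal/mol to +39.7 kcal/mol) 51%; this step's class, at -46.0 kcal/mol, is of the first third; for related steps textbooks know this direction, the more downhill the earlier the saddle point, as the Hammond postulate. In this step's class the bonds have come within one point of the class's median in eight of ten or more of the steps: so much to allow for on a next step of the class.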